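The question is which bonds change in this step and what margin belongs on its barrier. In the five-membered ring of `O=C[C:4]1=[CH:9][CH2:6][C:8](=[O:7])[CH2:1]1`, the ketone carbon C8 carries O7 and stands between two methylene carbons, C6 and C1; C4, bonded to C1, bears a formyl group and a double bond to C9, and C9 is bonded to C6. The reaction as drawn is `O=C[C:4]1=[CH:9][CH2:6][C:8](=[O:7])[CH2:1]1>>O=C[C:4]([CH:9]=[CH2:6])=[CH2:1].[C-:8]#[O+:7]`. The step drawn here, read from left to right, is a cheletropic loss of carbon monoxide from a cyclic ketone to a diene. C6-C8 breaks and C1-C8 breaks, and C8 leaves with O7 as carbon monoxide, drawn with a triple bond, a negative formal charge on carbon and a positive one on oxygen. C6-C9 rises to a double bond, C4-C1 rises to a double bond, and C9-C4 drops to a single bond. The diene `[CH2:6]=[CH:9][C:4](=[CH2:1])C=O` has C1 and C6 as its ends and C4 and C9 as its inner carbons. As its zero a barrier has the reactant at its lowest located minimum; barriers are told in electronic energy, at B3LYP-D3(BJ)/def2-SVP; no structure was relaxed in a solvent model: each such model acts on the gas-phase geometries as they are. This step has a barrier of 51.7 kcal/mol in the gas phase and one of 54.0 kcal/mol in a conductor-like polarizable continuum model of acetonitrile: the change of medium shifts the barrier by +2.3 kcal/mol. In the class as counted, 453 steps, the shift of the barrier has +1.9 kcal/mol as its median and +1.0 kcal/mol to +2.4 kcal/mol as the span of eight in ten; this step, itself counted, lies within that span. As for a further step of this class, the barrier in the conductor-like model of acetonitrile is estimated as the one in the gas phase plus 1.9 kcal/mol; the margin that goes with the estimate is 0.9 kcal/mol (so far does the span reach from its median); what the margin covers is the shift's spread among the counted steps, not a model's error. For the step at hand, 51.7 kcal/mol plus 1.9 kcal/mol gives 53.6 kcal/mol, beside 54.0 kcal/mol computed in the conductor-like model of acetonitrile; the gap, 0.4 kcal/mol, lies inside the margin; the barrier in the gas phase, left as it is, lies 2.3 kcal/mol from the value computed in the conductor-like model of acetonitrile.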